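`C/[N+:8]([CH2-:1])=[CH:5]/[C:4](C)=[O:10].Br[C:6]#[CH:3]`

What does exchanging the acetyl group on C5 for a phenyl group do to this cycloaddition, to its barrier and to its transition state?

The acetyl group sits on C5 in `C/[N+:8]([CH2-:1])=[CH:5]/[C:4](C)=[O:10].Br[C:6]#[CH:3]>>C[N:8]1[CH2:1][CH:3]=[C:6](Br)[C@H:5]1[C:4](C)=[O:10]`, and the phenyl group sits on C5 in `[CH2-:1]/[N+:8](C)=[CH:5]\c1ccccc1`, which meets the same partner `[CH:3]#[C:6]Br`. The ylide has a bare methylene end at C1 and a methyl group on N8. The partner carries bromine on C6 and hydrogen on C3. Two bonds form, C5-C6 and C1-C3, and a ring of five atoms closes in the drawn product. The varied group stands on an atom that gains a bond.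

From these structures the forecaster reasoned that the acetyl group would act as a strong acceptor on C5 and would lower the donating orbital of the ylide. It expected a large distortion cost since that conjugation would be partly given up at C5. The phenyl group should be a much weaker acceptor and should leave C5 and C1 more nucleophilic toward the alkyne. The forecaster concluded that the phenyl ylide would have the lower barrier and that the acetyl ylide would carry a penalty of a definite size.

What follows is electronic energy at ωB97M-V/def2-TZVP on geometries from B3LYP-D3(BJ)/def2-SVP in the gas phase, with each barrier counted from the separated molecules, wherever nothing else is named. The blind forecast that the phenyl member would have the lower barrier holds: the barrier in electronic energy above the separated molecules at ωB97M-V/def2-TZVP//B3LYP-D3(BJ)/def2-SVP in the gas phase for the acetyl member, 5.2 kcal/mol, is higher than that for the phenyl member, 0.5 kcal/mol. On the size of the gap, the blind forecast of 2.5 kcal/mol for the gap by which the phenyl member would lie below the other, both barriers taken in electronic energy above the separated molecules at ωB97M-V/def2-TZVP//B3LYP-D3(BJ)/def2-SVP in the gas phase, came out 2.2 kcal/mol too small. Stated from one member to the other, the barrier in electronic energy above the separated molecules at ωB97M-V/def2-TZVP//B3LYP-D3(BJ)/def2-SVP in the gas phase of the phenyl member lies 4.7 kcal/mol below that of the acetyl member.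

The transition states come next. The varied group stands on C5, and the bond to ask about is C5-C6. C5-C6 at the transition state of the phenyl member, 2.59 Å, is longer than that bond at the transition state of the acetyl member, 2.53 Å. The other new bond joins C1 to C3. C1-C3 at the transition state of the phenyl member, 2.52 Å, is longer than that bond at the transition state of the acetyl member, 2.43 Å.

The bond orders are of Wiberg's kind, in the IAO basis, at B3LYP-D3(BJ)/def2-SVP. The two bonds of each member can now be set against each other. C1-C3 at the transition state of the acetyl member, 2.43 Å, is shorter than C5-C6, 2.53 Å, and at the transition state of the acetyl member, C1-C3 and C5-C6 are about equally far along. C1-C3 at the transition state of the phenyl member, 2.52 Å, is shorter than C5-C6, 2.59 Å, and at the transition state of the phenyl member, C1-C3 and C5-C6 are about equally far along. The two members are about the same in the mean share of their change in bond order that the two forming bonds have made and the synchronicity, all at the transition state, and the transition state is early in both members.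

The step ends in the drawn ring of five atoms. For the two products, the reaction energy in electronic energy between the separate, relaxed molecules of the two sides at ωB97M-V/def2-TZVP//B3LYP-D3(BJ)/def2-SVP in the gas phase for the acetyl member, -77.7 kcal/mol, is higher than that for the phenyl member, -93.0 kcal/mol.

How does the C1-C3 distance at the transition state go with the barrier in this pair?

In this pair the lower barrier in electronic energy above the separated molecules at ωB97M-V/def2-TZVP//B3LYP-D3(BJ)/def2-SVP in the gas phase goes with the longer C1-C3 distance at the transition state.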